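`Cl[C:9]#[N+:7][O-:3].FC(F)(F)Oc1ccc([C:5]#[N:8])cc1`

Chlorine sits on C9 and a benzene ring on C5, and these are the two groups at the reacting atoms of `Cl[C:9]#[N+:7][O-:3].FC(F)(F)Oc1ccc([C:5]#[N:8])cc1>>FC(F)(F)Oc1ccc(-[c:5]2[o:3][n:7][c:9](Cl)[n:8]2)cc1`. As drawn, from left to right, this step is a 1,3-dipolar cycloaddition of a nitrile oxide to a nitrile.

What are the two molecules on the left? One is `[O-:3][N+:7]#[C:9]Cl`, an unbranched chain in which C9 is triple-bonded to N7 and N7 is single-bonded to O3. N7 carries a formal positive charge and O3 a formal negative charge. The other is `[N:8]#[C:5]c1ccc(OC(F)(F)F)cc1`, in which the benzene ring has two substituents para to each other: the cyano group, C5 triple-bonded to N8, and a trifluoromethoxy group.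

What stands on the right? There is one neutral molecule, `FC(F)(F)Oc1ccc(-[c:5]2[n:8][c:9](Cl)[n:7][o:3]2)cc1`. Its new ring has five atoms, in the order C5, O3, N7, C9, N8, and N8 closes back onto C5. Three of these atoms, C9, N7 and O3, come from the chlorine-bearing molecule; the other two, C5 and N8, come from the cyano group.

Which bonds are new? Two bonds form: C9-N8 joins the chain's carbon to the cyano nitrogen, and O3-C5 joins the chain's oxygen to the cyano carbon. C5 is then bonded to O3, N8 and the benzene ring, and C9 to chlorine, N7 and N8.

Which bonds are gone? No bond breaks as drawn. C9-N7 and N8-C5 each drop from a triple bond to a ring bond of the product. The two formal charges are gone as well.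

A reaction energy is the difference between the separate, relaxed molecules of the two sides; the comparison is of electronic energies in the gas phase; the geometries come from B3LYP-D3(BJ)/def2-SVP and stay the same at both levels. The reaction energy of this step is -66.4 kcal/mol at M06-2X/def2-TZVP, -70.6 kcal/mol at ωB97M-V/def2-TZVP: the reaction energy shifts by -4.2 kcal/mol. In this class, with 66 steps counted, the median shift is -3.9 kcal/mol, with eight of ten between -4.5 kcal/mol and -2.7 kcal/mol; among those counted, this step lies inside that span. For a further step of this class, its reaction energy at M06-2X/def2-TZVP less 3.9 kcal/mol stands for the one at ωB97M-V/def2-TZVP, with a margin of 1.2 kcal/mol (how far the span above reaches from its median); it is the shift's spread that the margin measures: how near either level comes to the true value is another matter. This step by the rule: -66.4 kcal/mol less 3.9 kcal/mol comes to -70.3 kcal/mol; the calculation at ωB97M-V/def2-TZVP has -70.6 kcal/mol, 0.3 kcal/mol away, inside the margin.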